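On the left of `CC1(C)O[CH:3]=[CH:7][C:8]1(O)[OH:6]>>CC1(C)O[CH:3]([OH:6])[CH:7]=[C:8]1O`, two hydroxyl groups sit on C8, C3 carries a hydrogen and the ring oxygen, and C8 has a carbon with two methyl groups as its ring neighbour. A carbon-oxygen bond forms, a carbon-oxygen bond breaks, a carbon-carbon single bond becomes a double bond and a carbon-carbon double bond becomes a single bond: this step and the other members of its class, steps that start from one molecule, taken from two public data sets and computed anew, share this pattern of bonds. Of a structure only the changing bonds, and which of them have an atom in common, decide on membership; 10 non-hydrogen atoms is the largest member's size. The starting molecule is a five-membered ring of one oxygen and four carbons, with a double bond between C3 and C7. C7 carries a hydrogen and stands between C3 and C8, the two atoms that trade the oxygen. O6 is one of the two hydroxyl oxygens on C8, and its hydrogen travels with it. The hydroxyl group of O6 passes from C8 to C3: C8-O6 breaks, C3-O6 forms, C3-C7 drops to a single bond, and C8-C7 rises to a double bond. At the saddle point the reacting atoms C3, C7, C8 and O6 form a ring of four atoms. New in the product, `CC1(C)O[CH:3]([OH:6])[CH:7]=[C:8]1O`, is a C3 that bears the ring oxygen, a hydroxyl group and a hydrogen, and a C8 that bears one hydroxyl group and the double bond to C7. On geometries from B3LYP-D3(BJ)/def2-SVP throughout: electronic energies in the gas phase, with barriers from the minimum at the reactant end of the path. 62.8 kcal/mol at B3LYP-D3(BJ)/def2-SVP, 63.0 kcal/mol at ωB97M-V/def2-TZVP: this step's barrier moves by +0.2 kcal/mol between the two. Over 302 steps of the class, computed alike, that change has a median of +0.7 kcal/mol; its middle eight tenths run from -1.5 kcal/mol to +4.4 kcal/mol: this step lies inside that span. The class's median move, +0.7 kcal/mol, is smaller than the allowance, so it is the allowance that counts; for a next step computed alike expect the barrier at ωB97M-V/def2-TZVP within 3.7 kcal/mol of its barrier at B3LYP-D3(BJ)/def2-SVP plus the class's median: eight of ten or more of the counted steps lay inside. Left as it stands, this step's 62.8 kcal/mol at B3LYP-D3(BJ)/def2-SVP lies 0.2 kcal/mol from its barrier at ωB97M-V/def2-TZVP; with the median added the sum reads 63.5 kcal/mol and misses by 0.5 kcal/mol: within the allowance; for this one step adding the median widens the miss. This step is itself among the 302 steps counted.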